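`[H]/N=C/[C:4](=[O:3])[CH2:6][C:8]#C`

The forecaster pictured the ethynyl carbon C8 bridging C6 and O3 inside a cyclic arrangement of four centres. To the forecaster the imine group on C4 was a spectator that would leave the nature of the step unchanged.

What do the structures themselves say? The reactant `[H]/N=C/[C:4](=[O:3])[CH2:6][C:8]#C` carries a ketone at C4, with the methylene carbon C6 on one side and the imine carbon on the other. C6 bears the alkyne through C8. In the product `[H]/N=C/[C:4]([O:3][C:8]#C)=[CH2:6]` the alkyne sits on oxygen. O3-C8 forms and C6-C8 breaks. C4-C6 rises to a double bond, and C4-O3 drops to a single bond. O3, C4, C6 and C8 are the four reacting atoms.

How costly should such a shift be? The forecaster reasoned that a migrating carbon of this hybridisation would have to keep the same lobe pointed at both termini. It reasoned that the cyclic saddle point would therefore be poorly bonded. The forecaster thought the pi system of the alkyne could spread the partial charges at the bridging carbon, and it expected some relief from that compared with an alkyl group. The barrier was still expected to exceed that of any six-electron process running in one stage.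

Where along the path should the saddle point lie? The forecaster judged the alkynyl enol ether to be the higher-energy isomer, since a carbonyl double bond would be given up for a carbon-carbon double bond and a single bond from oxygen to carbon. It reasoned that an energy-consuming step would place the saddle point toward the product side. The breaking bond was expected to be stretched beyond its normal single-bond length, and the forming bond was expected to be fairly short already.

Now to the geometry. The optimised saddle point is a ring of four atoms with a single imaginary frequency of 505i cm-1. In it the calculation finds O3-C8 measuring 1.42 Å at the transition state. For this contact, the forecast of 1.90 Å for O3-C8 came out 0.48 Å too long.

The other side of the bridge starts from C6-C8 measuring 1.46 Å at the reactant end of the path. At the top of the path the structure has C6-C8 measuring 1.89 Å at the transition state. The forecast of 2.05 Å for C6-C8 came out 0.16 Å too long.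

What does the climb cost? On conventions, the level is ωB97M-V/def2-TZVP//B3LYP-D3(BJ)/def2-SVP in the gas phase and the energies are given in electronic energy, unless something else is named; a barrier is counted from the minimum at the reactant end of the path. The shift of C8 from carbon to oxygen comes with a 96.8 kcal/mol barrier in electronic energy above the minimum at the reactant end of the path at ωB97M-V/def2-TZVP//B3LYP-D3(BJ)/def2-SVP in the gas phase. As to that height, the blind forecast of 57.0 kcal/mol for the barrier in electronic energy above the minimum at the reactant end of the path at ωB97M-V/def2-TZVP//B3LYP-D3(BJ)/def2-SVP in the gas phase came out 39.8 kcal/mol too low.

How far have the bonds come at the top? Here by bond order is meant the Wiberg bond order in the IAO basis, by charge the IAO charge, at B3LYP-D3(BJ)/def2-SVP. By this count O3-C8 has made 74% of its change in bond order at the transition state, and C6-C8 has made 56% of its change in bond order. In addition, on average the two forming and breaking bonds stand at 65% of their change in bond order. Regarding the position on the path: the blind forecast that the transition state would be late holds: the saddle point is late.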